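Let us begin with what the forecaster could see, and what it could not. It had the two drawn structures, the list of bonds that change, and the method. It had no energy, no length and no bond order. You are in the same position for the next few minutes, so look at the drawing with me.

The reactant is `C/[C:1](O)=[N:8]/[C:2](O)=[CH:4]\C`. Follow the chain: C1 is double-bonded to N8, N8 is single-bonded to C2, and C2 is double-bonded to C4. C1 and C2 each carry a hydroxy group, and C1 and C4 each carry a methyl group. The product is `C[C:1]1(O)[N:8]2[C:2]1(O)[CH:4]2C`. What has to happen? C2-C1 forms, and C4-N8 forms. That gives two three-membered rings in the drawn product, and they share the edge between N8 and C2. The double bond C1-N8 drops to a single bond, and so does C2-C4.

How did the forecaster argue from there? The forecaster reasoned that this is a four-electron closure of an unfavourable orbital kind. It thought that the conjugated chain would have to twist out of conjugation until the new bonds could form. The forecaster judged the fused small rings of the product to be costly, so it expected the reaction to cost energy overall. From that cost it expected a late transition state, with both new bonds developed. The forecaster thought that the hydroxy and methyl groups would help somewhat, but it expected that help to leave the barrier very large. On the geometry, the forecaster argued that C1 and C2 should be prepared to pair up. It therefore expected C2-C1 to be the further advanced of the two new bonds. The forecaster reasoned that C4-N8 would lag, since nitrogen and the alkene end should have to pyramidalise together. So C4-N8 was expected to be somewhat longer than C2-C1 at the saddle point.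

Now the calculation, one item at a time. Start with geometry. Where does the carbon-carbon contact stand? The optimised saddle point has C2-C1 at 1.56 Å at the transition state, and for scale the closed ring shows C2-C1 at 1.48 Å at the product end of the path. On this distance, the blind forecast of 2.05 Å for C2-C1 at the transition state was 0.49 Å too long. And the other contact? The same structure has C4-N8 at 2.24 Å, while the finished bond is C4-N8 at 1.49 Å at the product end of the path. The blind forecast of 2.20 Å for C4-N8 at the transition state was 0.04 Å too short, which counts as a hit.

Lengths are one measure; you also want to know how much bonding is there. A word on definitions: bond orders are Wiberg bond orders in the IAO basis and charges are IAO charges, at B3LYP-D3(BJ)/def2-SVP. With that settled, the bond order of C4-N8 at the transition state, 0.45, is smaller than that of C2-C1, 0.77. Set against the product values, C2-C1 has covered 81% of the way to its product bond order at the transition state, and C4-N8 has covered 47% of the way to its product bond order. Over both, the two forming bonds have made 64% of their change in bond order on average. What does that say about the position of the saddle point on the path? The blind forecast that the transition state would be late holds: this is a late transition state.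

You may also ask what the old bonds of the chain are doing at that point. The computed structure carries a bond order of 1.27 for C2-C4 at the transition state and a bond order of 1.12 for C1-N8. The saddle point itself is identified by a single imaginary frequency of 545i cm-1, and the path has a single stage.

That leaves the energies. The convention comes before any value: barriers are counted from the minimum at the reactant end of the path; unless something else is named they are given in electronic energy, in the gas phase, at ωB97M-V/def2-TZVP//B3LYP-D3(BJ)/def2-SVP. How does the product end compare with the reactant end? The closure comes with a reaction energy of 45.2 kcal/mol in electronic energy between the minima at the two ends of the path at ωB97M-V/def2-TZVP//B3LYP-D3(BJ)/def2-SVP in the gas phase. How high is the climb? Two other methods were tried on the same geometries. One finds a barrier in electronic energy above the minimum at the reactant end of the path at B3LYP-D3(BJ)/def2-SVP in the gas phase that comes to 88.2 kcal/mol. Another yields a barrier in electronic energy above the minimum at the reactant end of the path at M06-2X/def2-TZVP//B3LYP-D3(BJ)/def2-SVP in the gas phase that comes to 84.4 kcal/mol. The reference method arrives at a barrier in electronic energy above the minimum at the reactant end of the path at ωB97M-V/def2-TZVP//B3LYP-D3(BJ)/def2-SVP in the gas phase that comes to 83.7 kcal/mol. Against that value, the blind forecast of 70.0 kcal/mol for the barrier in electronic energy above the minimum at the reactant end of the path at ωB97M-V/def2-TZVP//B3LYP-D3(BJ)/def2-SVP in the gas phase was 13.7 kcal/mol too low.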